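`CC[N+:1](=[CH2:6])[O-:5].COC(=O)[C:3](C(F)(F)F)=[O:2]`

The bonds to be made and broken lie among N1, C6, O5, O2 and C3 in the reaction as drawn: `CC[N+:1](=[CH2:6])[O-:5].COC(=O)[C:3](C(F)(F)F)=[O:2]>>CC[N:1]1[CH2:6][O:2][C@@:3](C(=O)OC)(C(F)(F)F)[O:5]1`. The step drawn here, read from left to right, is a 1,3-dipolar cycloaddition of a nitrone to a carbonyl group.

The left side holds two separate molecules. The nitrone `[CH2:6]=[N+:1]([O-:5])CC` carries a formal positive charge on N1 and a formal negative charge on O5; N1 is doubly bonded to the methylene carbon C6, and an ethyl group is its other substituent. The second molecule is `COC(=O)[C:3](=[O:2])C(F)(F)F`. Its reacting carbonyl group is O2-C3, and C3 carries a trifluoromethyl group and a methoxycarbonyl group.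

Two bonds form. C6-O2 joins the methylene end of the nitrone to the carbonyl oxygen, and O5-C3 joins the nitrone oxygen to the carbonyl carbon. C6-N1 drops to a single bond, and O2-C3 drops to a single bond. What is broken is the second bond of each of these double bonds, and no pair of atoms comes apart.

The right side is one molecule, `CC[N:1]1[CH2:6][O:2][C@@:3](C(=O)OC)(C(F)(F)F)[O:5]1`, built on a five-membered ring. Its ring atoms, in order, are N1, C6, O2, C3 and O5. The formal charges on N1 and O5 are gone in the drawing. C3 now has single bonds to O2 and O5 beside its trifluoromethyl and methoxycarbonyl groups, and it is drawn as a stereocentre with one specified configuration.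

A single level serves throughout, B3LYP-D3(BJ)/def2-SVP in the gas phase, for geometries and harmonic frequencies too; both reaction energies are taken between the separate, relaxed molecules of the two sides, the reactant side's energy being taken off the product side's; the class is one in which two molecules become one; each species counts as an ideal gas at 1 atm, 298.15 K. This step's reaction energy is -25.4 kcal/mol in electronic energy and -7.4 kcal/mol in free energy: a correction of +18.0 kcal/mol. The entropy term alone comes to +15.4 kcal/mol: the product is one molecule where two moved and turned freely, and that motion is now vibration; zero-point energy and thermal enthalpy make up the other +2.6 kcal/mol of the correction. Leaving the class aside and counting all 22,021 computed steps in which two molecules become one, none larger than 28 non-hydrogen atoms, the median of the corrections is +18.1 kcal/mol and four in five fall between +16.1 kcal/mol and +19.7 kcal/mol; for a step whose class is not counted, that gives: electronic reaction energy plus 18.1 kcal/mol, margin 2.0 kcal/mol. The margin is too narrow for some kinds of joining, though, whose correction is only about 15 kcal/mol. The 36 steps counted for this class have their median correction at +18.1 kcal/mol, and four in five of the corrections lie between +17.3 kcal/mol and +18.7 kcal/mol; this step lies inside that range. To estimate the reaction energy in free energy of a further step of this class, add 18.1 kcal/mol to its electronic reaction energy and allow 0.8 kcal/mol, as far as that range reaches from the median; a margin here is on the correction alone, not on the reaction energy's own accuracy. On this step the coarser rule gives -7.3 kcal/mol against -7.4 kcal/mol computed: 0.1 kcal/mol apart, inside the coarser rule's margin of 2.0 kcal/mol. With the class's median instead, -25.4 kcal/mol plus 18.1 kcal/mol makes -7.3 kcal/mol, 0.1 kcal/mol away from the computed -7.4 kcal/mol, inside the class's margin of 0.8 kcal/mol; of the two rules neither lands nearer.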